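One thing has to be known at the outset, and that is what is drawn: `CCCC[S:5]CC.C[C:7](=[O:6])[O:1][OH:9]>>CCCC[S@:5](CC)=[O:9].C[C:7]([OH:6])=[O:1]`. The forecaster reasoned that the sulfur lone pair on S5 would attack O9 along the axis of the weak peroxide bond. It reasoned that the two alkyl groups on S5 would make a good nucleophile. It expected O9-O1 to stretch while S5-O9 was forming, and it expected H9 to migrate across to O6 in the same concerted move. The forecaster judged the transfer facile in the gas phase because that shift should limit charge separation. It expected O9-O1 to be stretched but unbroken at the transition state, and it expected S5-O9 to be still long. The forecaster concluded that the transition state would be central since neither change would be near completion.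

How much of this can be checked from the drawing alone? Only the bookkeeping. S5 carries a butyl and an ethyl group. O9 is bonded to O1 and to H9, and O1 is bonded to C7, which carries a methyl group and O6. Two bonds form, S5-O9 and H9-O6, and two break, O9-H9 and O9-O1. O1-C7 rises to a double bond and C7-O6 drops to a single bond. Partner A is `CCCC[S:5]CC`, which bears S5, and partner B is `C[C:7](=[O:6])[O:1][OH:9]`, which bears O1, H9, O6, C7 and O9. As drawn, from left to right, this step is an oxidation of a sulfide or thiophene at sulfur by a peracid. The barrier is computed for the neutral sulfide and the neutral peracid in the gas phase, so it gives no rate, and this step alone does not show how a sulfide compares with its sulfoxide.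

Everything else needs the calculation. Does anything stop on the way from one side to the other? The path runs in one stage. The saddle point has a single imaginary frequency of 309i cm-1.

How far apart are the sulfur and the oxygen it must bind? The path ends with S5-O9 measuring 1.54 Å at the product end of the path, and the optimised structure at the saddle point has S5-O9 measuring 2.17 Å at the transition state. The forecast of 2.05 Å for S5-O9 is 0.12 Å shorter than the calculated value and counts as a hit.

And the peroxide bond? The path opens with O9-O1 measuring 1.43 Å at the reactant end of the path, and the saddle point has O9-O1 measuring 1.82 Å at the transition state. The forecast of 1.90 Å for O9-O1 is 0.08 Å longer than the calculated value and counts as a hit.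

The hydrogen is the next thing to check. For it the calculation has O9-H9 measuring 1.00 Å at the reactant end of the path and O9-H9 measuring 1.00 Å at the transition state. H9-O6 at the transition state, 1.68 Å, is longer than O9-H9, 1.00 Å.

Which atoms carry the motion across the saddle point? S5-O9 makes up 50% of the stretching of the four forming and breaking bonds in the imaginary mode, and O9-O1 makes up 46% of the stretching of the four forming and breaking bonds in the imaginary mode. For the hydrogen, O9-H9 makes up 0% of the stretching of the four forming and breaking bonds in the imaginary mode.

How far have the bonds come at that point? The charges are IAO charges and the bond orders are of Wiberg's kind, in the IAO basis, at B3LYP-D3(BJ)/def2-SVP. Around C7 the saddle point has O1-C7 with a bond order of 1.31 at the transition state and C7-O6 with a bond order of 1.60. For the four bonds on the drawn list, S5-O9 has made 36% of its change in bond order, and O9-O1 has made 47% of its change in bond order. On the hydrogen's side, H9-O6 has made 20% of its change in bond order, and O9-H9 has made 4% of its change in bond order. The four forming and breaking bonds have made 27% of their change in bond order on average. The blind forecast that the transition state would be central does not hold: the saddle point is early.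

What remains is the price of reaching that structure. The level is PBE0-D3(BJ)/def2-TZVP//B3LYP-D3(BJ)/def2-SVP in the gas phase, the energies are given in electronic energy and a barrier is counted from the separated molecules, unless something else is named. Which molecule pays for the reshaping? The electronic distortion energy of partner A at B3LYP-D3(BJ)/def2-SVP in the gas phase, 0.6 kcal/mol, is smaller than that of partner B, 24.9 kcal/mol. What comes back once the two meet? The answer is an electronic interaction energy of -21.8 kcal/mol between the two distorted partners at the transition state at B3LYP-D3(BJ)/def2-SVP in the gas phase. The 0.6 kcal/mol of electronic energy to distort partner A, the 24.9 kcal/mol of electronic energy to distort partner B and the electronic interaction energy of -21.8 kcal/mol between them add up to the barrier of 3.7 kcal/mol in electronic energy above the separated molecules at B3LYP-D3(BJ)/def2-SVP in the gas phase.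

How much does the whole step release? The calculation gives a -45.2 kcal/mol reaction energy at PBE0-D3(BJ)/def2-TZVP//B3LYP-D3(BJ)/def2-SVP in the gas phase, in electronic energy, between the separate, relaxed molecules of the two sides.

One height is still open. The climb to the saddle point comes out as a barrier of 7.8 kcal/mol at PBE0-D3(BJ)/def2-TZVP//B3LYP-D3(BJ)/def2-SVP in the gas phase, in electronic energy, above the separated molecules. The blind forecast of 11.0 kcal/mol for the barrier in electronic energy above the separated molecules at PBE0-D3(BJ)/def2-TZVP//B3LYP-D3(BJ)/def2-SVP in the gas phase lies 3.2 kcal/mol over the calculated value.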